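Take the two structures in this reaction and read off what sits on the atoms that react: `[CH:5]#[N+:9][CH2-:1].CC(C)(C)C(=O)[CH:6]=[CH2:2]>>CC(C)(C)C(=O)[C@@H:6]1[CH2:1][N:9]=[CH:5][CH2:2]1`. On the left stands a chain of three atoms, C5, N9 and C1. What does C5 carry? One hydrogen, and a triple bond to N9. N9 bears the formal plus charge and has no hydrogen. C1, at the other end of the chain, is a methylene end with the formal minus charge.

Now the second molecule. Its double bond is C2-C6, and you can see at once that its two ends differ. C2 is a bare methylene end. C6 carries one hydrogen and the carbonyl carbon of a ketone, and the other side of that carbonyl carries a tert-butyl group. So among the five reacting atoms, the one substituent beyond hydrogen is the carbonyl group on C6.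

What has to happen to get from left to right? Read the product. C5-C2 forms, C1-C6 forms, and C2-C6 drops to a single bond. Which way round do the molecules join? The methylene end C1 bonds to C6, the carbon with the carbonyl group, and C5 bonds to C2, the bare methylene end.

How big is the ring as drawn in the product? Count round it: C6, C1, N9, C5, C2, so five atoms, four of them carbon and one nitrogen. C1 and C2 are methylene groups of that ring. C5 keeps its hydrogen and holds a carbon-nitrogen double bond to N9. The carbonyl and the tert-butyl group stay intact on C6, which is a stereocentre as drawn.

How high is the barrier to this ring closure? Energies are electronic, at B3LYP-D3(BJ)/def2-SVP; the barrier is counted from the complex of the two partners; each number in a solvent rests on single points at the gas-phase geometries and is set against the gas phase; 0.5 kcal/mol or less counts as about the same. The calculation finds a barrier of 2.3 kcal/mol in the gas phase for this step. The conductor-like model lowers the barrier by 0.9 kcal/mol in acetonitrile and lowers it by 0.4 kcal/mol in toluene: the second counts as about the same as in the gas phase. SMD lowers the barrier by 0.3 kcal/mol in acetonitrile and lowers it by 0.2 kcal/mol in toluene: both count as about the same as in the gas phase. Between the conductor-like model and SMD the barrier differs most for acetonitrile: by 0.6 kcal/mol, SMD's being the higher. Charges are IAO charges. The labelled atoms are C5, N9 and C1 of the three-atom chain and C2 and C6 of the double bond as drawn; C5-C2 and C1-C6 form at them, and C2-C6 drops to a single bond. Signs aside, the labelled atoms bear 0.12 e less charge at the transition state than at the reactant end of the path. Take 100 steps computed alike whose labelled atoms bear over 0.10 e less charge, signs aside, at the transition state: acetonitrile in the conductor-like model lowers the barrier in 31 of them, leaves it about the same in 36 and raises it in 33; this step is among the 31 with the lower barrier; in SMD acetonitrile leaves this step's barrier about the same.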